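Let us put the step on the board and read it slowly: `N#C[C:6]1=[C:2](C#N)[C@H:8]2[CH2:1][CH2:10][C@@H:5]1[CH:4]=[C:7]2c1ccccc1>>N#C[c:6]1[c:2](C#N)[cH:8][c:7](-c2ccccc2)[cH:4][cH:5]1.[CH2:1]=[CH2:10]`.

The forecaster reasoned that the two saturated bridge bonds would break in one motion and that the ethylene bridge would depart. We should look at what the drawing offers. C8 and C5 are the bridgeheads, and three bridges link them. One bridge is the saturated pair C1 and C10. Another is the double bond C2-C6, with a cyano group on each carbon. The third is the double bond C4-C7, with a phenyl group on C7. As drawn, C8-C1 and C5-C10 break, C1 and C10 leave as ethylene, and C8, C2, C6, C5, C4 and C7 stay behind as the ring of the product.

As drawn, from left to right, this step is a retro-Diels-Alder loss of an alkene from a bicyclooctadiene to an arene.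

Now let us follow the forecast a little further. The forecaster reasoned that the gain of a benzene ring would be the driving force. It reasoned that the barrier should sit below what the same kind of step giving a simple diene would cost. The two cyano groups and the phenyl group should end up conjugated with the new ring, and they should lower the barrier somewhat. The forecaster judged that the bridgeheads C5 and C8 would have fairly similar surroundings, so the two breaking bonds should stretch nearly in step. It expected C8-C1 to be slightly longer because it thought the cyano-bearing C2 and the phenyl-bearing C7 should stabilize developing radicaloid character at C8, a premise that is probably mistaken, since the groups on those two carbons would conjugate with a radical at C5 rather than at C8. Both bonds should be well past a single bond and should still be far from cleaved. The forecaster concluded that this would place the transition state in the middle of the reaction coordinate.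

So what does the calculation have to say? We begin with the geometry, and the optimised reactant has C8-C1 at 1.57 Å at the reactant end of the path and C5-C10 at 1.57 Å. Moving up to the saddle point, we read C8-C1 at 2.10 Å at the transition state. The forecast of 2.26 Å for C8-C1 was 0.16 Å too long. The other bridge bond stands at C5-C10 at 2.13 Å. The forecast of 2.20 Å for C5-C10 was 0.07 Å too long, which counts as a hit.

What motion carries the molecule over the top? The structure carries a single imaginary frequency of 530i cm-1. C8-C1 makes up 52% of the stretching of the two breaking bonds in the imaginary mode, and C5-C10 makes up 48% of the stretching of the two breaking bonds in the imaginary mode. The path has a single stage, and along the path C5-C10 and C8-C1 change together.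

How far have the two bonds come? To talk about that we need our conventions on the board: the charges are IAO charges and the bond orders are of Wiberg's kind, in the IAO basis, at B3LYP-D3(BJ)/def2-SVP. The bond order of C8-C1 at the transition state, 0.47, and that of C5-C10, 0.44, are about the same. C8-C1 has made 51% of its change in bond order at the transition state, and C5-C10 has made 54% of its change in bond order. The two breaking bonds have made 52% of their change in bond order on average, with a synchronicity of 0.98 at the transition state. On the character of the saddle point, the blind forecast that the transition state would be central holds: this is a central transition state.

Let us walk around the ring next, where the saddle point has C8-C2 with a bond order of 1.18 at the transition state, C8-C7 with a bond order of 1.17 and C6-C5 with a bond order of 1.18. The same walk continues with C5-C4 with a bond order of 1.23, C2-C6 with a bond order of 1.46 and C4-C7 with a bond order of 1.59. In the departing fragment we find C10-C1 with a bond order of 1.44.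

We can also follow the charges on the atoms of the two breaking bonds. At the bridgehead the calculation sets C8 with a charge of -0.10 e at the reactant end of the path beside C8 with a charge of -0.10 e at the transition state, and the other bridgehead has C5 with a charge of -0.10 e at the reactant end of the path beside C5 with a charge of -0.10 e at the transition state. On the departing carbons we write down C10 with a charge of -0.23 e at the reactant end of the path beside C10 with a charge of -0.27 e at the transition state, and then C1 with a charge of -0.23 e at the reactant end of the path beside C1 with a charge of -0.26 e at the transition state.

That leaves the energies, which we have kept for the end of the board. Barriers are counted from the reactant at its lowest located minimum; unless something else is named they are given in enthalpy, in the gas phase, at ωB97M-V/def2-TZVP//B3LYP-D3(BJ)/def2-SVP. The whole step comes to a 3.2 kcal/mol reaction energy in enthalpy between the separate, relaxed molecules of the two sides at ωB97M-V/def2-TZVP//B3LYP-D3(BJ)/def2-SVP in the gas phase. For the climb to the saddle point the calculation gives a 34.0 kcal/mol barrier in enthalpy above the reactant at its lowest located minimum at ωB97M-V/def2-TZVP//B3LYP-D3(BJ)/def2-SVP in the gas phase. The blind forecast of 33.0 kcal/mol for the barrier in enthalpy above the reactant at its lowest located minimum at ωB97M-V/def2-TZVP//B3LYP-D3(BJ)/def2-SVP in the gas phase was 1.0 kcal/mol too low, which counts as a hit.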